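How high is the barrier of the step `[CH:3]#[N+:1][NH-:6].c1cc([C:9]#[CH:2])ccn1>>c1cc(-[c:9]2[cH:3][n:1][nH:6][cH:2]2)ccn1`, what does its transition state look like, and how near does a forecast from the structures alone come? The forecaster could see the two structures, the bonds that change, the level of theory, the medium and what was asked, and it could see no number of the calculation.

The step drawn here, read from left to right, is a 1,3-dipolar cycloaddition of a nitrile imine to an alkyne. Partner A is `[CH:3]#[N+:1][NH-:6]`, which bears N1, C3 and N6, and partner B is `[CH:2]#[C:9]c1ccncc1`, which bears C2 and C9. In partner A, C3 carries one hydrogen and is triple-bonded to N1, which bears the positive formal charge. N1 is joined to N6, which bears the negative formal charge and one hydrogen. Partner B is a pyridine ring with the alkyne on the position opposite the ring nitrogen: C9 is bonded to the ring and C2 is the terminal carbon, with one hydrogen. Two bonds form, C3-C9 and N6-C2. The drawn product holds a five-membered pyrazole ring, joined to the pyridine ring by a single bond.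

The forecaster reasoned that the pyrazole product would make the step strongly exothermic. It concluded that the transition state should be early, with both forming bonds still long. The forecaster judged this orientation to be the less favourable one, since C3 should prefer the open terminal carbon C2. It expected the contact of C3 with the pyridine ring and a weaker electronic match to push the barrier up. It reasoned that the electron-poor ring should help partner A donate and hold the barrier down. The forecaster inferred a value for the barrier above a weakly bound complex of the two partners. The forecaster reasoned that the accessible carbon C2 and the electronegative end N6 should draw a little closer, so that N6-C2 should be slightly shorter than C3-C9.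

The geometry of the saddle point comes next. The optimised structure has C3-C9 measuring 2.37 Å at the transition state; the forecast of 2.35 Å for C3-C9 came out 0.02 Å too short, which counts as a hit. The other new bond shows N6-C2 measuring 2.32 Å; the forecast of 2.28 Å for N6-C2 came out 0.04 Å too short, which counts as a hit. The path ends with C3-C9 measuring 1.43 Å at the product end of the path and N6-C2 measuring 1.36 Å.

To see how far the bonds have come, electron counts are needed. Bond orders are Wiberg bond orders in the IAO basis and charges are IAO charges, at B3LYP-D3(BJ)/def2-SVP. The new bonds carry a bond order of 0.21 for C3-C9 at the transition state and a bond order of 0.23 for N6-C2. Within the partners the calculation has a bond order of 1.49 for N1-N6, a bond order of 2.16 for C3-N1 and a bond order of 2.58 for C9-C2. On average the two forming bonds stand at 16% of their change in bond order. The blind forecast that the transition state would be early holds: the saddle point is early. At the transition state, N6-C2 and C3-C9 are about equally far along, with a synchronicity of 1.00 at the transition state. The path has a single stage.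

The remaining question is the energy. Unless something else is named, barriers are counted from the complex of the two partners and given in electronic energy, in the gas phase, at ωB97M-V/def2-TZVP//B3LYP-D3(BJ)/def2-SVP. Across the whole step the calculation reports a -108.2 kcal/mol reaction energy between the minima at the two ends of the path, in electronic energy at ωB97M-V/def2-TZVP//B3LYP-D3(BJ)/def2-SVP in the gas phase. The climb to the saddle point can be split into the cost of deforming each partner and the attraction between them. The 10.6 kcal/mol of electronic energy to distort partner A, the 6.4 kcal/mol of electronic energy to distort partner B and the electronic interaction energy of -10.8 kcal/mol between them add up to the barrier of 6.2 kcal/mol in electronic energy above the separated molecules at B3LYP-D3(BJ)/def2-SVP in the gas phase. The barrier that the question asks for is a barrier that comes to 12.2 kcal/mol above the complex of the two partners, in electronic energy at ωB97M-V/def2-TZVP//B3LYP-D3(BJ)/def2-SVP in the gas phase; the blind forecast of 15.0 kcal/mol for the barrier in electronic energy above the complex of the two partners at ωB97M-V/def2-TZVP//B3LYP-D3(BJ)/def2-SVP in the gas phase came out 2.8 kcal/mol too high.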